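Which bonds change in the step `[CH:8]#[N+:5][CH2-:1].CC[C:4](C(=O)OC)=[CH2:6]>>CC[C@@:4]1(C(=O)OC)[CH:8]=[N:5][CH2:1][CH2:6]1`, how high is its barrier, and where does that barrier stand among the steps of its class?

The step drawn here, read from left to right, is a 1,3-dipolar cycloaddition of a nitrile ylide to an alkene.

Two bonds have to be made: C8-C4 forms between one end of the ylide and the substituted carbon of the alkene, and C1-C6 forms between the other end of the ylide and the methylene end of the alkene. No bond has to break outright. The alkene's double bond loses one of its two bonds: C4-C6 drops to a single bond. The triple bond that joins C8 and N5 in the ylide as drawn becomes a double bond.

The ylide is a chain of three heavy atoms. C8 bears one hydrogen and is triply bonded to N5, and N5 is singly bonded to C1, a methylene carbon. As drawn, N5 carries the positive formal charge and C1 the negative one. The alkene carries no formal charge. Its C6 bears two hydrogens, while C4 bears none and holds two substituents instead, an ethyl group and a methyl ester group, the latter attached through its carbonyl carbon. Neither substituent takes part in any bond change as drawn.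

The product is a cyclic imine with no formal charges, a five-membered ring of C4, C8, N5, C1 and C6. C4 is now a quaternary stereocentre, drawn with one configuration, bearing the ethyl group, the ester group, C8 and C6. C8 keeps its hydrogen, and C1 and C6 are methylene carbons of the ring.

The geometries come from B3LYP-D3(BJ)/def2-SVP; the barriers, electronic energies in the gas phase, count from the complex of the two partners. Counted from the separated molecules this step's barrier at B3LYP-D3(BJ)/def2-SVP is 0.6 kcal/mol: the two first bind to a complex 6.2 kcal/mol below them, and it is from that complex that the climb to the saddle point starts; so the barriers here count from it. One caution: in a basis of this size each partner borrows the other's basis functions once the two are close, which lowers the complex and the transition state by a few kcal/mol against the separated molecules (basis-set superposition). The barrier of this step: 6.8 kcal/mol at B3LYP-D3(BJ)/def2-SVP; 8.1 kcal/mol at ωB97M-V/def2-TZVP; the move, +1.3 kcal/mol. For that change the class's median is +1.3 kcal/mol over 193 steps computed alike; eight of ten lie between +0.5 kcal/mol and +1.9 kcal/mol; this step lies inside that span. In eight of ten or more of these steps the class's median, added to the barrier at B3LYP-D3(BJ)/def2-SVP, gave the barrier at ωB97M-V/def2-TZVP to within 0.8 kcal/mol: on a next step of the class computed alike allow for that much. For this step too the sum came within the allowance: 8.1 kcal/mol, 0.0 kcal/mol from its barrier at ωB97M-V/def2-TZVP; without the median added the miss is 1.3 kcal/mol; this step is one of the 193 steps counted.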